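`c1cc([C:4]2=[CH:7][CH:2]=[CH:9][C@@H:1]2[SiH3:8])co1>>c1cc([C@:4]2([SiH3:8])[CH:1]=[CH:9][CH:2]=[CH:7]2)co1`

`CO[C:4]1=[CH:7][CH:2]=[CH:9][C@@H:1]1[SiH3:8]>>CO[C@@:4]1([SiH3:8])[CH:7]=[CH:2][CH:9]=[CH:1]1`

As drawn, from left to right, either reaction is a [1,5]-sigmatropic shift of a silyl group around a cyclopentadiene ring.

The two structures differ in one group on C4: the 3-furyl member carries a 3-furyl group there, and the methoxy member carries a methoxy group. Each reactant is a cyclopentadiene, a five-membered carbon ring with two carbon-carbon double bonds and one saturated ring carbon. In both reactants that saturated carbon is C1, which bears a silyl group and a hydrogen atom and is bonded to C4 and C9; the double bonds as drawn are C4-C7 and C2-C9. The 3-furyl group is a furan ring joined to C4 through a ring carbon that has no bond to the ring oxygen. The methoxy group is joined to C4 through its oxygen atom, which also bears a methyl group. In both reactions the Si8-C4 bond forms and the Si8-C1 bond breaks. C1-C9 rises to a double bond, C7-C2 rises to a double bond, C4-C7 drops to a single bond and C2-C9 drops to a single bond. The changed group therefore sits on an atom that gains a bond, directly next to C1, the atom that loses one. Each product is again a cyclopentadiene, in which C4 is the saturated ring carbon and bears the silyl group as well as the 3-furyl or methoxy group.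

Every barrier below is an electronic energy at B3LYP-D3(BJ)/def2-SVP; one set of geometries, from the gas phase, serves both media; both members' barriers are counted from the reactant at its lowest located minimum; two barriers that lie 1.0 kcal/mol or less apart count as too close to call. In the gas phase one finds a barrier of 18.1 kcal/mol for the 3-furyl member and of 20.9 kcal/mol for the methoxy member: the 3-furyl member has the lower one, by 2.8 kcal/mol. In a conductor-like polarizable continuum model of acetonitrile the barrier is 18.0 kcal/mol for the 3-furyl member and 20.9 kcal/mol for the methoxy member: the two lie 2.9 kcal/mol apart, and the 3-furyl member has the lower barrier. Going from the gas phase to the conductor-like model of acetonitrile, the barrier of the 3-furyl member moves by -0.1 kcal/mol, that of the methoxy member by 0.0 kcal/mol; with its sign, as the methoxy member's barrier less the 3-furyl member's, the gap reads +2.8 kcal/mol and then +2.9 kcal/mol: a move of 0.1 kcal/mol. Among 132 counted pairs that 107 reactions of the class form, a gap moves by 0.2 kcal/mol in the median where a barrier moves by 0.1 kcal/mol (sizes alone), and by 0.5 kcal/mol or less in eight pairs of ten; the order that is called in the gas phase, in 98 pairs, stands in the conductor-like model of acetonitrile in 95, is turned round in none and is too close to call in 3; this pair is among those counted. As for a further pair of this class, the gap in the gas phase carries over to the conductor-like model of acetonitrile as it is, within 0.5 kcal/mol in eight cases of ten; a single barrier moves no further here than a gap: 0.1 kcal/mol in the median against 0.2 kcal/mol; how true the continuum model is lies outside these numbers. This pair's own move of the gap, 0.1 kcal/mol, lies within the 0.5 kcal/mol of eight in ten; and the order stands: the lower barrier is the 3-furyl member's in the gas phase and in the conductor-like model of acetonitrile.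

How often such an estimate holds was counted on some computed cases of the class; for further cases it may hold less often.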